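In `CO[C:5](=[CH2:1])/[CH:3]=[CH:4]/CCC/[CH:6]=[CH:7]/C(F)(F)F>>CO[C:5]1=[CH:3][C@@H:4]2CCC[C@@H:6]2[C@@H:7](C(F)(F)F)[CH2:1]1`, two bonds have to be made, C1-C7 and C4-C6, and no bond breaks outright; the other changes are shifts of bond order. C1-C5 drops to a single bond, C3-C4 drops to a single bond and C7-C6 drops to a single bond, while C5-C3 rises to a double bond. To see what these changes mean, read the reactant along its chain. C1 is a methylene end, doubly bonded to C5. C5 carries the methoxy group and is singly bonded to C3, and C3 is doubly bonded to C4, so these four carbons make up a diene. Three methylene groups link C4 to C6. C6 is doubly bonded to C7, and C7 carries the trifluoromethyl group. The alkene and the diene therefore belong to one molecule, and both new bonds run between parts of the same chain. In the product, C1 is bonded to C5 and C7, and C4 is bonded to C3, C6 and one methylene group. C1-C7 and C4-C6 close a six-membered ring of C1, C5, C3, C4, C6 and C7. C4-C6 also closes a five-membered ring of C4, C6 and the three methylene groups, so the product is bicyclic and the two rings share that bond. The one carbon-carbon double bond left stands between C5 and C3, with the methoxy group still on C5, and the trifluoromethyl group stays on C7, now a ring carbon next to C1 and C6. C4, C6 and C7 are stereocentres as drawn. The saddle point on this path has the cis shape. How high is the barrier to it?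

Energies are electronic, at B3LYP-D3(BJ)/def2-SVP; the barrier is counted from the minimum at the reactant end of the path; each number in a solvent rests on single points at the gas-phase geometries and is set against the gas phase; 0.5 kcal/mol or less counts as about the same. The calculation gives a barrier of 21.6 kcal/mol in the gas phase. For acetonitrile, the conductor-like model raises the barrier by 1.0 kcal/mol; SMD raises it by 1.2 kcal/mol. For toluene, the conductor-like model raises the barrier by 0.5 kcal/mol; SMD raises it by 0.5 kcal/mol: both count as about the same as in the gas phase. In the conductor-like model the barrier comes out about the same in acetonitrile and in toluene: 0.5 kcal/mol apart. By charge is meant the IAO charge. The labelled atoms are, as drawn, the four diene carbons C1, C5, C3 and C4 and the two alkene carbons C6 and C7, and at them C1-C7 and C4-C6 form, C1-C5, C3-C4 and C7-C6 drop to single bonds and C5-C3 rises to a double bond. At the transition state the labelled atoms bear about as much charge, signs aside, as at the reactant end of the path. Take 100 steps computed alike whose labelled atoms bear about as much charge, signs aside, at the transition state: acetonitrile in the conductor-like model lowers the barrier in 47 of them, leaves it about the same in 35 and raises it in 18; this step is among the 18 with the higher barrier; in SMD acetonitrile raises this step's barrier.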